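`F[C:1]([CH:9]=[C:4]=[O:7])=[O:10].C[C:5](C(F)(F)F)=[O:8]`

Fluorine sits on C1, and a methyl group and a trifluoromethyl group both sit on C5, in the reaction as drawn: `F[C:1]([CH:9]=[C:4]=[O:7])=[O:10].C[C:5](C(F)(F)F)=[O:8]>>C[C@:5]1(C(F)(F)F)[O:10][C:1](F)=[CH:9][C:4](=[O:7])[O:8]1`. One reactant, `[O:7]=[C:4]=[CH:9][C:1](=[O:10])F`, has a chain of three carbons, C1, C9 and C4. C1 is an acyl fluoride carbon, doubly bonded to O10 and carrying the fluorine atom. C9 bears one hydrogen and stands between the acyl fluoride carbon and the ketene carbon. C4 is the ketene carbon, doubly bonded to C9 and to O7. The other reactant, `C[C:5](=[O:8])C(F)(F)F`, is a ketone, and its carbonyl carbon C5 is doubly bonded to O8. The product is `C[C@@]1(C(F)(F)F)OC(=O)C=C(F)O1`. The step drawn here, read from left to right, is a [4+2] cycloaddition of an alpha-oxoketene with a carbonyl compound to a 1,3-dioxin-4-one.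

The four atoms O10, C1, C9 and C4 of the oxoketene and the two atoms C5 and O8 of the ketone are the reacting atoms. Two bonds form. O10-C5 forms between the acyl oxygen and the ketone carbon, with the methyl group and the trifluoromethyl group on that carbon. C4-O8 forms between the ketene carbon and the ketone oxygen. Each reactant is thus joined to the other through both ends of its reacting unit. Inside the oxoketene unit the drawn bonds change along the chain: O10-C1 drops to a single bond, C1-C9 rises to a double bond, and C9-C4 drops to a single bond. In the ketone unit, C5-O8 drops to a single bond.

The drawn product contains a six-membered ring that runs from C5 through O10, C1, C9, C4 and O8 back to C5. In that ring C1 still carries the fluorine atom and C9 still carries its hydrogen. C4 carries O7 as a carbonyl oxygen outside the ring and is also bonded to O8. C5 now carries four groups, namely O10, O8, the methyl group and the trifluoromethyl group, and it is drawn as a stereocentre with a defined configuration.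

At B3LYP-D3(BJ)/def2-SVP in the gas phase: electronic energies, counted from the complex of the two partners; a bond's progress is the share made of its change in Wiberg bond order between the path's two ends. The step has a barrier of 8.8 kcal/mol and a reaction energy of -10.2 kcal/mol. At the saddle point O10-C5 measures 1.98 Å (bond order 0.29) and C4-O8 measures 1.85 Å (bond order 0.37). There the two forming bonds have come 36% of their way on the mean; in its class, 179 steps computed alike, the median is 23% and eight of ten lie between 17% and 31%: this step lies over the upper end of that span. Cut in two at their median reaction energy, -23.6 kcal/mol, these steps part so: the more downhill half has its saddle points at a median of 21%, the other half at 26%: in this class the bonds have come less far at the saddle points of the more downhill steps; this step is of the less downhill half. Beside two other classes computed alike, from the most downhill on, each with its median reaction energy and the median of how far the bonds have come at its saddle points: 3,936 steps of the kind a Diels-Alder reaction: -35.1 kcal/mol, 35%; this step's own class, 179 steps: -23.6 kcal/mol, 23%; 35 steps of the kind a 1,5-shift of an acyl group from oxygen to nitrogen: -6.4 kcal/mol, 37%. A next step of this step's class has 8 points to allow for around the class's median: eight of ten or more of its steps keep within that; less far the more downhill that next step is.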